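`N#CC[N:1]=[N+:7]=[N-:4].C1CC1[CH:8]=[CH2:2]`

Let us draw the ring first. Five atoms take part: N1, N7 and N4 from the azide, C8 and C2 from the alkene. Going round, N1 is joined to N7, N7 to N4, then comes the gap to C8, then C8 is joined to C2, and then the second gap back to N1. We write the whole thing out as `N#CC[N:1]=[N+:7]=[N-:4].C1CC1[CH:8]=[CH2:2]>>N#CC[N:1]1[N:7]=[N:4][C@@H:8](C2CC2)[CH2:2]1`.

The azide is `N#CC[N:1]=[N+:7]=[N-:4]`. N1 carries the cyanomethyl group, N7 is the middle nitrogen with the formal positive charge, and N4 is the terminal nitrogen with the formal negative charge. The alkene is `C1CC1[CH:8]=[CH2:2]`. C8 carries the cyclopropyl group and C2 is the methylene end. In the product, `N#CC[N:1]1[N:7]=[N:4][C@@H:8](C2CC2)[CH2:2]1`, the substituted nitrogen is attached to the methylene carbon and the terminal nitrogen to the carbon with the cyclopropyl group.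

Now the bookkeeping. N1-C2 forms and N4-C8 forms; these two new bonds close the ring. C2-C8 drops to a single bond, and N1-N7 drops to a single bond as well. The cyano group and the three-membered ring are drawn the same on both sides of the arrow, so we leave them alone.

What do we want to know? How many stages does the path have? Where on it does the transition state lie? How high is the barrier? And how do the two new bonds stand at each end of the path?

Before any figure goes on the board we fix our conventions: the bond orders are of Wiberg's kind, in the IAO basis, and barriers are counted from the complex of the two partners; unless something else is named they are given in electronic energy, in the gas phase, at B3LYP-D3(BJ)/def2-SVP.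

We start at the reactant end and look at the two gaps in the ring. In the calculation, at 5% of the stretch of the path in which the bonds change the electronic energy at B3LYP-D3(BJ)/def2-SVP in the gas phase is 10.1 kcal/mol above the complex of the two partners, with N1-C2 at 2.52 Å (bond order 0.06), N4-C8 at 2.59 Å (0.06).

On the number of stages, the path runs in one stage. That leaves one saddle point to locate, and we find that the transition state lies at 42% of the stretch of the path in which the bonds change. Taking the bonds as our yardstick, judged by how far the bond changes have come, the transition state is early.

How high is that saddle point? The computed path has an 18.4 kcal/mol barrier in electronic energy above the complex of the two partners at B3LYP-D3(BJ)/def2-SVP in the gas phase. Beside it we write the single-point value on the same geometry, a 23.3 kcal/mol barrier in electronic energy above the complex of the two partners at ωB97M-V/def2-TZVP//B3LYP-D3(BJ)/def2-SVP in the gas phase.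

Beyond the saddle point we ask of each new bond where it reaches its midpoint. For the bond at the methylene end, N1-C2 is half changed at 54% of the stretch of the path in which the bonds change. For the bond at the carbon with the cyclopropyl group, N4-C8 is half changed at 54% of that stretch.

What remains is the product end. The things to look at there are again the two former gaps, now drawn as ring bonds, and the energy of the closed five-membered ring against our zero. The optimised path shows that at 99% of the stretch of the path in which the bonds change the electronic energy at B3LYP-D3(BJ)/def2-SVP in the gas phase is 16.7 kcal/mol below the complex of the two partners, with N1-C2 at 1.55 Å (bond order 0.93), N4-C8 at 1.62 Å (0.90).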